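Which bonds have to change in `c1ccc([C@@H]2CC/[C:5](=[O+:2]/[O-:3])[CH2:8]C2)cc1>>c1ccc([C@@H]2CC[C:5]([O:2][OH:3])=[CH:8]C2)cc1`, and how high is the barrier?

H8-C8 has to break and H8-O3 has to form. As drawn, from left to right, this step is a 1,4-shift of a hydrogen from the syn alkyl group of a carbonyl oxide to its end oxygen.

Start with the reactant, `[O-:3][O+:2]=[C:5]1CCC(c2ccccc2)C[CH2:8]1`. It is a six-membered carbon ring, and the ring carbon C5 carries the carbonyl oxide: C5 is double-bonded to O2, O2 bears the formal positive charge, and O3, the end oxygen, bears the formal negative charge. Beyond O2 and C8, C5 is bonded to a ring methylene. C8 is the neighbouring ring carbon, also a methylene: H8 is one of its two hydrogens, and its other ring bond goes to a further methylene. The ring carbon opposite C5 carries a phenyl group and is a stereocentre.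

H8 passes from C8 to O3, giving `[OH:3][O:2][C:5]1=[CH:8]C[C@H](c2ccccc2)CC1`. C5-O2 drops to a single bond and C8-C5 rises to a double bond, with one hydrogen left on C8. Both oxygens of the product are uncharged as drawn, and O3 carries the former H8 in a hydroperoxide group on C5.

Barriers are told in electronic energy, at B3LYP-D3(BJ)/def2-SVP; the zero of every barrier is the reactant at its lowest located minimum; no structure was relaxed in a solvent model: each such model acts on the gas-phase geometries as they are. For this step the calculation gives a barrier of 15.1 kcal/mol in the gas phase and of 16.6 kcal/mol in a conductor-like polarizable continuum model of toluene; that makes a shift of +1.5 kcal/mol. Among the steps counted for the class, 62 in all, this change of medium moves the barrier by +1.0 kcal/mol in the median; +0.5 kcal/mol to +1.6 kcal/mol covers eight of ten steps; this step belongs to those counted and lies within that span. Turning to a further step of this class, to get the barrier in the conductor-like model of toluene, add 1.0 kcal/mol to the one in the gas phase, plus or minus 0.6 kcal/mol, the span's greatest distance from the median; what the margin covers is the shift's spread among the counted steps, not a model's error; with 0.6 kcal/mol of margin on 1.0 kcal/mol, eight cases of ten share the sign of the shift, while its size runs from +0.5 kcal/mol to +1.6 kcal/mol. Worked through for this step, 15.1 kcal/mol plus 1.0 kcal/mol equals 16.1 kcal/mol; in the conductor-like model of toluene the calculation finds 16.6 kcal/mol; the two lie 0.5 kcal/mol apart, inside the margin; without the 1.0 kcal/mol of the rule the gap is 1.5 kcal/mol.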